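Note to self, for rereading later. Bonds to track in `CC(C)[C:8]#[N+:2][O-:7].CCOC(=O)[C:3]#[CH:6]>>CCOC(=O)[c:3]1[c:8](C(C)C)[n:2][o:7][cH:6]1`: C8-C3 and O7-C6 are the two that form, and nothing has to break outright in the drawing.

The step drawn here, read from left to right, is a 1,3-dipolar cycloaddition of a nitrile oxide to an alkyne.

Partner A is `CC(C)[C:8]#[N+:2][O-:7]`, which bears N2, O7 and C8, and partner B is `[CH:6]#[C:3]C(=O)OCC`, which bears C3 and C6.

Reading the drawing: C8 carries the isopropyl group, C3 carries the ethyl ester group, and C6 carries only a hydrogen. N2 bears the formal positive charge and O7 the formal negative one. So the isopropyl-bearing carbon meets the ester-bearing carbon, and the hydrogen-bearing carbon meets the oxygen. The triple bonds C8-N2 and C3-C6 both end up inside the product ring, which has five atoms: C3, C8, N2, O7 and C6.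

Open questions for later me. How long are the new bonds at the saddle point? Has one of them got further than the other? Where between the two ends does the saddle point lie? Is there an intermediate on the way, or just one climb? Which partner hands electrons over, and what does bending each one cost? How high is the climb, and where does the step end?

The saddle point has lengths of 2.29 Å for C8-C3 and 2.18 Å for O7-C6 at the transition state. To set beside those: C8-C3 measuring 1.44 Å at the product end of the path and O7-C6 measuring 1.33 Å.

Now bond orders. The charges are IAO charges and the bond orders are of Wiberg's kind, in the IAO basis, at B3LYP-D3(BJ)/def2-SVP. In those terms, the bond order of C8-C3 at the transition state, 0.23, and that of O7-C6, 0.25, are about the same, and O7-C6 and C8-C3 are about equally far along at the transition state. The optimised structure has a synchronicity of 0.97 at the transition state. On average the two forming bonds stand at 20% of their change in bond order at the transition state. This is an early transition state. The bonds already present in the partners show a bond order of 2.17 for C8-N2 at the transition state, a bond order of 2.55 for C3-C6 and a bond order of 1.39 for N2-O7.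

On the question of an intermediate, the path runs in one stage.

Energies next. What follows is electronic energy at PBE0-D3(BJ)/def2-SVP on geometries from B3LYP-D3(BJ)/def2-SVP in the gas phase, with each barrier counted from the complex of the two partners, wherever nothing else is named.

Who gives electrons? On the frontier orbitals, the gap from the HOMO of partner A to the LUMO of partner B at B3LYP-D3(BJ)/def2-SVP, 5.4 eV, is smaller than the gap from the HOMO of partner B to the LUMO of partner A at B3LYP-D3(BJ)/def2-SVP, 8.4 eV. The charges on the oxygen end read a charge of -0.41 e on O7 at the reactant end of the path beside a charge of -0.31 e on O7 at the transition state.

Bending each partner into its saddle-point shape has a price: the electronic distortion energy of partner A at B3LYP-D3(BJ)/def2-SVP in the gas phase, 15.9 kcal/mol, is larger than that of partner B, 6.2 kcal/mol. Against that cost stands an electronic interaction energy of -17.2 kcal/mol between the two distorted partners at the transition state at B3LYP-D3(BJ)/def2-SVP in the gas phase.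

For the climb itself, the calculation gives a barrier of 13.7 kcal/mol at PBE0-D3(BJ)/def2-SVP//B3LYP-D3(BJ)/def2-SVP in the gas phase, in electronic energy, above the complex of the two partners.

And the end of the step? The path closes with a -87.7 kcal/mol reaction energy at PBE0-D3(BJ)/def2-SVP//B3LYP-D3(BJ)/def2-SVP in the gas phase, in electronic energy, between the minima at the two ends of the path. With the geometries unchanged, a better level, ωB97M-V/def2-TZVP, gives this step a reaction energy of -83.6 kcal/mol.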